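The forecaster's first look went to this drawing: `COC(=O)C[C:9](=[O:2])[SiH3:7]>>COC(=O)C[C:9][O:2][SiH3:7]`. As drawn, from left to right, this step is a 1,2-shift of silicon from carbon to oxygen in an acylsilane.

Reading the drawing for my own notes. On the left, Si7 sits on C9, and C9 also holds O2 through a double bond and the methylene carbon that leads on to the ester group. On the right, Si7 sits on O2, O2 is joined to C9 by a single bond, and C9 keeps two bonds, one to O2 and one to the methylene carbon. So Si7-O2 forms, Si7-C9 breaks, and C9-O2 drops to a single bond. The ester end and the three hydrogens on silicon are drawn alike on both sides.

The forecaster reasoned that a carbon left with two bonds would put the product well above the reactant. It concluded that the transition state should be late, and that silicon should stand much closer to oxygen than to carbon in bond progress. It argued that the new silicon-oxygen bond should be much stronger than the silicon-carbon bond that goes, and that this gain should pay for the two-bonded carbon. It expected a lone pair on O2 to feed the empty orbital on C9, and it expected that help to lower the barrier. The forecaster judged that the ester group would do little for C9, and that the plain silyl group would add nothing. It guessed a value for the barrier from these costs and gains. The forecaster pictured Si7-C9 stretched well beyond a normal length, and it pictured Si7-O2 as fairly short already. It guessed one length for each of those two bonds.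

Now the calculation, beginning with the shape of the path. The path has a single stage, and the saddle point on it has a single imaginary frequency of 173i cm-1.

What moves at that saddle point? Si7-O2 makes up 31% of the stretching of the two forming and breaking bonds in the imaginary mode, and Si7-C9 makes up 69% of the stretching of the two forming and breaking bonds in the imaginary mode.

Take the bond that forms, starting from where it ends up: the path closes with Si7-O2 measuring 1.74 Å at the product end of the path. The optimised saddle point has Si7-O2 measuring 1.84 Å at the transition state. The forecast of 1.90 Å for Si7-O2 is 0.06 Å longer than the calculated value and counts as a hit.

Then the bond that breaks, which opens the path with Si7-C9 measuring 1.95 Å at the reactant end of the path. At the saddle point the computed structure has Si7-C9 measuring 2.06 Å at the transition state. The forecast of 2.30 Å for Si7-C9 is 0.24 Å longer than the calculated value.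

Lengths are one way to place the saddle point, and the electrons are another. Charges are IAO charges and bond orders are Wiberg bond orders in the IAO basis, at B3LYP-D3(BJ)/def2-SVP. The saddle point carries an Si7-O2 bond order of 0.44 at the transition state and an Si7-C9 bond order of 0.48, beside a C9-O2 bond order of 1.60. Set against the two ends of the path, Si7-O2 stands at 62% of its change in bond order, and Si7-C9 stands at 50% of its change in bond order. The two forming and breaking bonds have made 56% of their change in bond order on average, with a synchronicity of 0.90 at the transition state. The blind forecast that the transition state would be late does not hold: the saddle point is central.

Next the charges, atom by atom, each from one end of the path to the saddle point. For silicon the calculation runs from Si7 with a charge of 0.55 e at the reactant end of the path to Si7 with a charge of 0.81 e at the transition state. For oxygen the span is from O2 with a charge of -0.36 e at the reactant end of the path to O2 with a charge of -0.45 e at the transition state. For the carbon it is from C9 with a charge of 0.16 e at the reactant end of the path to C9 with a charge of 0.07 e at the transition state.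

Last come the energies, and first the convention for reading them. Barriers are counted from the reactant at its lowest located minimum; unless something else is named they are given in electronic energy, in the gas phase, at ωB97M-V/def2-TZVP//B3LYP-D3(BJ)/def2-SVP. For the step as a whole the calculation has a reaction energy of 29.1 kcal/mol in electronic energy between the separate, relaxed molecules of the two sides at ωB97M-V/def2-TZVP//B3LYP-D3(BJ)/def2-SVP in the gas phase. How high is the saddle point itself? The climb comes out as a barrier of 32.3 kcal/mol in electronic energy above the reactant at its lowest located minimum at ωB97M-V/def2-TZVP//B3LYP-D3(BJ)/def2-SVP in the gas phase. The blind forecast of 31.0 kcal/mol for the barrier in electronic energy above the reactant at its lowest located minimum at ωB97M-V/def2-TZVP//B3LYP-D3(BJ)/def2-SVP in the gas phase lies 1.3 kcal/mol under the calculated value and counts as a hit.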